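Take the groups around the reacting atoms in `CC(=O)c1ccc([C-:6]([CH:3]=[CH2:2])[N+:8]#[C:5]C)cc1>>CC(=O)c1ccc([C:6]2=[CH:3][CH2:2][C:5](C)=[N:8]2)cc1`. C6 carries a formal negative charge and has three neighbours: an aryl ring with an acetyl group in the para position, the vinyl carbon C3, and N8. N8 carries a formal positive charge and is triple-bonded to C5, which bears a methyl group. C2 is the methylene end of the vinyl group. The new bond C5-C2 forms between the methyl-bearing carbon and that methylene end. In the same step, C6-C3 rises to a double bond, C3-C2 drops to a single bond and C5-N8 drops to a double bond. The product holds a five-membered ring with one nitrogen in it. The step drawn here, read from left to right, is a 1,5-electrocyclisation of a C-vinyl nitrile ylide.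

How high is the climb to that ring? And how far does the number move when bare electronic energy gives way to the other kinds of energy a chemist can quote for one and the same saddle point? Unless something else is named, an energy here is an electronic energy at ωB97M-V/def2-TZVP on geometries from B3LYP-D3(BJ)/def2-SVP in the gas phase, and a barrier is counted from the reactant at its lowest located minimum. The calculation gives the step a barrier in electronic energy above the reactant at its lowest located minimum at ωB97M-V/def2-TZVP//B3LYP-D3(BJ)/def2-SVP in the gas phase that comes to 9.0 kcal/mol. That is the bare figure, with the vibrations left out.

Put the zero-point energy in, and the step shows a barrier in electronic energy with zero-point energy above the reactant at its lowest located minimum at ωB97M-V/def2-TZVP//B3LYP-D3(BJ)/def2-SVP in the gas phase that comes to 8.5 kcal/mol. Seen as a shift, going from electronic energy to electronic energy with zero-point energy at B3LYP-D3(BJ)/def2-SVP in the gas phase moves the barrier, counted from the reactant at its lowest located minimum, by 0.5 kcal/mol, which counts as about the same. Enthalpy is the next kind along. Here the step carries a barrier in enthalpy above the reactant at its lowest located minimum at ωB97M-V/def2-TZVP//B3LYP-D3(BJ)/def2-SVP in the gas phase that comes to 7.8 kcal/mol. Seen the same way, going from electronic energy to enthalpy at B3LYP-D3(BJ)/def2-SVP in the gas phase lowers the barrier, counted from the reactant at its lowest located minimum, by 1.2 kcal/mol.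

The harmonic treatment gives the step a barrier in free energy (harmonic, 1 atm) above the reactant at its lowest located minimum at ωB97M-V/def2-TZVP//B3LYP-D3(BJ)/def2-SVP in the gas phase that comes to 9.8 kcal/mol. A switch of standard state brings a barrier in free energy (harmonic, 1 M) above the reactant at its lowest located minimum at ωB97M-V/def2-TZVP//B3LYP-D3(BJ)/def2-SVP in the gas phase that comes to 9.8 kcal/mol. The treatment of low modes after Grimme gives each vibration an entropy lying between that of a harmonic oscillator and that of a free rotor, the softer the vibration the closer to the rotor, while zero-point energy and enthalpy stay harmonic. Handled that way, the step has a barrier in free energy (low modes after Grimme, 1 atm) above the reactant at its lowest located minimum at ωB97M-V/def2-TZVP//B3LYP-D3(BJ)/def2-SVP in the gas phase that comes to 9.4 kcal/mol. With the standard state switched as well, the step has a barrier in free energy (low modes after Grimme, 1 M) above the reactant at its lowest located minimum at ωB97M-V/def2-TZVP//B3LYP-D3(BJ)/def2-SVP in the gas phase that comes to 9.4 kcal/mol.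

Where does the step lead once the ring is made? The path has a reaction energy in electronic energy between the minima at the two ends of the path at B3LYP-D3(BJ)/def2-SVP in the gas phase that comes to -42.1 kcal/mol. The step has a reaction energy in electronic energy between the minima at the two ends of the path at ωB97M-V/def2-TZVP//B3LYP-D3(BJ)/def2-SVP in the gas phase that comes to -51.7 kcal/mol.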